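`Br[C:3]1=[CH:10][C:2](=[O:1])[C:6](=[O:4])[O:8]1>>Br[C:3]([CH:10]=[C:2]=[O:1])=[O:8].[C-:6]#[O+:4]`

`CC(=O)N(C)[C:3]1=[CH:10][C:2](=[O:1])[C:6](=[O:4])[O:8]1>>CC(=O)N(C)[C:3]([CH:10]=[C:2]=[O:1])=[O:8].[C-:6]#[O+:4]`

The pair shown is made of two reactions of a single class: from left to right as drawn, a loss of carbon monoxide from a furan-2,3-dione to an alpha-oxoketene each time.

Both members share one five-membered ring, made of C3, C10, C2, C6 and O8, with O1 on C2 and O4 on C6. On the left-hand side of each reaction stands that ring as a single molecule. On the right-hand side stand two molecules: an open chain of O8, C3, C10, C2 and O1, and carbon monoxide, made of C6 and O4. The bond changes are identical in the two members. O8-C6 and C6-C2 break, and with them the ring is gone. C10-C3 drops to a single bond. O8-C3 rises to a double bond, so C3 is a carbonyl carbon on the right. C2-C10 rises to a double bond, so C2 has double bonds to both C10 and O1. C6-O4 rises to a triple bond. The one group that is changed stands on C3: a bromine atom in the bromo member, and a nitrogen carrying a methyl and an acetyl group in the acetyl(methyl)amino member. On both sides it is attached directly to C3, an atom whose bonds change, and C3 is next to O8, one end of a broken bond.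

In the solvent model no structure is relaxed again: reactants and products stand as optimised in the gas phase; lower means more negative or less positive, and a lower member is named only where the two differ by more than 1.0 kcal/mol; one definition serves both members: right-hand side less left-hand side, taken between the separate, relaxed molecules of the two sides; only the medium changes; the reaction energies stay electronic and at B3LYP-D3(BJ)/def2-SVP.

In the gas phase, 6.6 kcal/mol is computed as the reaction energy of the bromo member, 15.4 kcal/mol as that of the acetyl(methyl)amino member; the two differ by 8.8 kcal/mol, with the bromo member the lower.

The bromo member has a reaction energy of 7.6 kcal/mol in a conductor-like polarizable continuum model of acetonitrile, the acetyl(methyl)amino member one of 18.2 kcal/mol; the bromo member's reaction energy is the lower of the two, by 10.6 kcal/mol.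

Subtracting the bromo member's reaction energy from the acetyl(methyl)amino member's gives the energy of a formal exchange: the acetyl(methyl)amino member's reaction forwards, the bromo member's backwards.

From the gas phase to the conductor-like model of acetonitrile, +1.0 kcal/mol is the shift of the bromo member's reaction energy and +2.8 kcal/mol that of the acetyl(methyl)amino member's; the difference was +8.8 kcal/mol and becomes +10.6 kcal/mol: a change of 1.8 kcal/mol.

The count for this class covers 341 pairs built from 235 reactions: signs aside, the median is 1.7 kcal/mol for a reaction energy's shift and 0.4 kcal/mol for a difference's change, and 1.0 kcal/mol bounds the change in eight pairs out of ten; for the 196 pairs that can be ranked in the gas phase, the ranking in the conductor-like model of acetonitrile is the same in 185, reversed in 1 and too close to call in 10; this pair was itself counted.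

For a pair of the class that was not counted, the difference in the conductor-like model of acetonitrile can be put equal to the one in the gas phase, a rule that is off by 1.0 kcal/mol or less eight times out of ten; of the 196 ranked pairs the ranking survives in 185; the 0.4 kcal/mol of a difference compares with 1.7 kcal/mol for a reaction energy on its own: at least double; the 1.0 kcal/mol reflects how the differences scatter, not how accurate the continuum model is.

This pair's own difference changes by 1.8 kcal/mol between the two settings, outside the rule's 1.0 kcal/mol; the ranking is the same both times: the bromo member lies lower in the gas phase and in the conductor-like model of acetonitrile.

How often such an estimate holds was counted on some computed cases of the class; for further cases it may hold less often.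

The gas-phase reaction energies are better taken from ωB97M-V/def2-TZVP, which on the same geometries gives +1.3 kcal/mol for the bromo member and +8.3 kcal/mol for the acetyl(methyl)amino member.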